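To get from one side of `C/[CH:1]=[CH:9]\[CH2:7][O:2]/[CH:8]=[CH:6]/c1ccncc1>>C[C@H:1]([CH:9]=[CH2:7])[C@H:6](c1ccncc1)[CH:8]=[O:2]` to the other, the bond C6-C1 has to be made and the bond O2-C7 has to be broken. Read the left side along its chain. A methyl group stands on C1, C1 is double-bonded to C9, and C9 is joined to the methylene carbon C7. C7 carries the oxygen O2, O2 is joined to C8, and C8 is double-bonded to C6, which carries a pyridine ring through the ring carbon opposite its nitrogen. So this is an ether with an alkene on each side of O2. The alkene at C1 and C9 is drawn with the methyl group and C7 on the same side, and the alkene at C6 and C8 with the pyridine ring and O2 on opposite sides. Nothing leaves and nothing comes in: one molecule rearranges into an isomer.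

C1 and C6 are the two outer atoms of a chain of six, and they are the pair that has to meet. The rest of the chain reorganises in the same step. C8-O2 rises to a double bond, and this is the aldehyde group of the product. C7-C9 rises to a double bond, with C7 as the methylene end of a new terminal alkene. C6-C8 drops to a single bond, and C9-C1 drops to a single bond. In the product C1 bears the methyl group and the alkene carbon C9, while C6 bears the pyridine ring and the aldehyde carbon C8, and both are stereocentres. At the saddle point the reacting atoms form a ring of six atoms, in the shape of a boat. How high is the pass between these two structures?

No structure was relaxed in a solvent: each number there rests on single points at the gas-phase geometries and is set against the gas phase; energies are electronic, at B3LYP-D3(BJ)/def2-SVP, the barrier counted from the minimum at the reactant end of the path; 0.5 kcal/mol or less counts as about the same. For this rearrangement the calculation finds a barrier of 29.8 kcal/mol in the gas phase. In the conductor-like model acetonitrile lowers the barrier by 1.3 kcal/mol and toluene lowers it by 0.6 kcal/mol. In SMD acetonitrile lowers the barrier by 0.4 kcal/mol and toluene leaves it unchanged to the tenth of a kcal/mol: both count as about the same as in the gas phase. For acetonitrile SMD leaves the barrier 0.9 kcal/mol above the conductor-like model's, the larger of the two gaps between the models. Charges are IAO charges. The labelled atoms are the six chain atoms C1, C9, C7, O2, C8 and C6: C6-C1 forms, O2-C7 breaks, C8-O2 and C7-C9 rise to double bonds, and C6-C8 and C9-C1 drop to single bonds. The labelled atoms bear 0.14 e more charge, whatever its sign, at the transition state than at the reactant end of the path. Take 100 steps computed alike whose labelled atoms bear over 0.10 e more charge, signs aside, at the transition state: acetonitrile in the conductor-like model lowers the barrier in 64 of them, leaves it about the same in 21 and raises it in 15; this step is among the 64 with the lower barrier; in SMD acetonitrile leaves this step's barrier about the same.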